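The problem as it is set. Given the step `C=[C:2](C)[CH:7](N)[C:8](C)=[C:3]=N>>[H]/N=[C:3]([C:2](=C)C)/[C:8](C)=[CH:7]\N`, how high is the barrier, and how long are C2-C7 and C3-C2 at the transition state? The convention for the answer: unless something else is named, an energy here is an electronic energy at B3LYP-D3/TZVP in the gas phase, and a barrier is counted from the reactant as the data set optimised it on its own. The RGD1 data set reports no path followed from this saddle point at a DFT level; it assigned the saddle point to this reaction with a trained classifier; the energies, at B3LYP-D3/TZVP, are the set's own, and the bond orders and charges are ours, at B3LYP-D3(BJ)/def2-SVP on the set's geometries. The data set lists this step in the opposite direction: the side told here as the reactant is the one that it lists as the product, and the barrier told here is counted from the data set's own energies of the saddle point and of that side.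

I read the reactant `C=[C:2](C)[CH:7](N)[C:8](C)=[C:3]=N`. C7 is a carbon with one hydrogen. It carries the amino group, the isopropenyl carbon C2 and the carbon C8. C8 bears a methyl group and is drawn with a double bond to C3. C3 is drawn with a second double bond to a nitrogen. I commit to that picture.

Now the product `[H]/N=[C:3]([C:2](=C)C)/[C:8](C)=[CH:7]\N`. C2 sits on C3. In the product C2 and C7 are not bonded. So C2-C7 breaks and C3-C2 forms. C3-C8 drops to a single bond, and C8-C7 rises to a double bond. The isopropenyl group has its own double bond in both drawings. The product is one molecule.

Which atoms make up the transition state? C2, C7, C8 and C3. I count four atoms in a ring. That is what I have to put numbers on.

How high, then? The forecaster reasoned that the amino group on C7 would feed electrons into C7 as C2-C7 loosens. It thought that C2 could carry some negative charge. It reasoned that C3 should welcome the incoming C2. The forecaster concluded that such help should put the barrier below that of an unassisted shift of this kind.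

For this case the calculation gives a barrier of 61.6 kcal/mol in electronic energy at B3LYP-D3/TZVP in the gas phase (above the reactant as the data set optimised it on its own). On the barrier: the blind forecast of 33.0 kcal/mol for the barrier in electronic energy at B3LYP-D3/TZVP in the gas phase (above the reactant as the data set optimised it on its own) lies 28.6 kcal/mol under the calculated value.

I note the other side of the energy too. The calculation gives a reaction energy of -16.2 kcal/mol in electronic energy at B3LYP-D3/TZVP in the gas phase (between the molecules of the two sides, each as the data set optimised it on its own). For the way back it gives a 77.9 kcal/mol reverse barrier in electronic energy at B3LYP-D3/TZVP in the gas phase (above the product as the data set optimised it on its own).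

Next question: how long are the two partial bonds? The forecaster pictured a polarized transition state with both partial bonds stretched out. It expected the forming bond to be somewhat longer than the breaking one.

The saddle point of the calculation shows lengths of 1.95 Å for C2-C7 and 1.77 Å for C3-C2 at the transition state. On the breaking bond: the forecast of 2.10 Å for C2-C7 is 0.15 Å longer than the calculated value and counts as a hit. On the forming bond: the forecast of 2.25 Å for C3-C2 is 0.48 Å longer than the calculated value.

How much bond is there in these contacts? A word on the measure: the bond orders are of Wiberg's kind, in the IAO basis and the charges are IAO charges, at B3LYP-D3(BJ)/def2-SVP on the data set's geometries. The ring holds a C2-C7 bond order of 0.49 at the transition state and a C3-C2 bond order of 0.61. The two other edges of the ring show a C3-C8 bond order of 1.50 and a C8-C7 bond order of 1.05.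

How far has each bond changed? C2-C7 stands at 50% of its change in bond order, and C3-C2 stands at 61% of its change in bond order. On the position of the saddle point: this is a central transition state.

One more question, on charge. The forecaster thought of charge on C2 and on the atoms left around C7. The calculation finds a charge of -0.04 e on C2 at the transition state, a charge of 0.10 e on C7 and a charge of 0.17 e on C3.

I have the bonds, the ring, the barrier and the two lengths.

Answer: a barrier of 61.6 kcal/mol in electronic energy at B3LYP-D3/TZVP in the gas phase (above the reactant as the data set optimised it on its own); C2-C7 at 1.95 Å and C3-C2 at 1.77 Å at the transition state.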